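The bonds to be made and broken carry their atom labels in the reaction as drawn: `C[N+:8](C)(C)[N-:1][C:9](=[O:3])[c:4]1cccc(C#N)c1>>C[N:8](C)C.N#Cc1ccc[c:4]([N:1]=[C:9]=[O:3])c1`. The step drawn here, read from left to right, is a Curtius-type rearrangement of an N-acyl aminimide, the carbon group passing from the acyl carbon to nitrogen as the tertiary amine leaves. C4-N1 is the bond to be made, while C4-C9 and N1-N8 are the two bonds to be broken. The single reactant is `C[N+:8](C)(C)[N-:1][C:9](=[O:3])[c:4]1cccc(C#N)c1`, and its two labelled nitrogens are directly bonded to each other. N8 carries a formal positive charge and has four neighbours: three methyl groups and N1. N1 carries a formal negative charge and has two neighbours, N8 and C9, with no hydrogen on it. C9 is a carbonyl carbon, with a double bond to O3 and single bonds to N1 and C4. C4 is a carbon of a six-membered benzene ring, and both ring neighbours of C4 bear hydrogen. The ring has one further substituent, a cyano group, in the meta position relative to C4. Two molecules stand on the right of the arrow. One is trimethylamine, `C[N:8](C)C`, in which N8 is neutral and bears the three methyl groups. The other is the aryl isocyanate `N#Cc1ccc[c:4]([N:1]=[C:9]=[O:3])c1`. In it, C4 bears N1 in place of C9, C9-N1 rises to a double bond, N1 is neutral, and C9 has N1 and O3 as its two neighbours. Harmonic frequencies, geometries and energies all come from B3LYP-D3(BJ)/def2-SVP, gas phase; both barriers are heights above the reactant at its lowest located minimum; throughout this class one molecule passes through the saddle point. At absolute zero the vibrations still hold energy, the zero-point energy; its change up to the saddle point corrects the electronic barrier. The correction of -4.1 kcal/mol carries this step's electronic barrier, 37.7 kcal/mol, to the barrier with zero-point energy, 33.6 kcal/mol. 33 of this class's steps give a median correction of -4.0 kcal/mol; their middle four fifths span -4.2 kcal/mol to -3.9 kcal/mol; the step told here lies inside that range. The class's lesson for a further step: electronic barrier less 4.0 kcal/mol for the barrier with zero-point energy; a margin of 0.2 kcal/mol covered at least four in five counted steps. On this step the rule predicts 33.7 kcal/mol, the calculation finds 33.6 kcal/mol, 0.1 kcal/mol away, inside the margin.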